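Two new bonds have to be made when `[CH:5]#[N+:9][S-:2]` meets `CS(=O)(=O)/[N:6]=[CH:7]/C`, and the atoms can pair in two ways. Look at what each molecule brings. In the three-atom molecule, C5 is joined to N9 by a triple bond, N9 carries the positive formal charge and S2 the negative one, with C5 and S2 as the two ends of the dipole. In the other molecule, N6 bears the methylsulfonyl group and is double-bonded to C7, which bears a methyl group. What has to be broken? Nothing outright: C5-N9 is drawn double in the products, and C7-N6 drops to a single bond.

Pair C5 with C7 and S2 with N6, and you have the carbon to dipole carbon path, `[CH:5]#[N+:9][S-:2].CS(=O)(=O)/[N:6]=[CH:7]/C>>CS(=O)(=O)[N:6]1[S:2][N:9]=[CH:5][C@H:7]1C`. The carbon to dipole carbon path: this way round is one of two ways in which these two partners could add; calculation alone does not settle which way such partners take in an experiment. Pair C5 with N6 and S2 with C7, and you have the carbon to dipole sulfur path, `[CH:5]#[N+:9][S-:2].CS(=O)(=O)/[N:6]=[CH:7]/C>>CS(=O)(=O)[N:6]1[CH:5]=[N:9][S:2][C@H:7]1C`. Each product is a five-membered ring, and the ring atoms are the same in both, joined in a different order: compare `C[C@@H]1C=NSN1S(C)(=O)=O` with `C[C@@H]1SN=CN1S(C)(=O)=O`.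

Two questions are open. What do the new bonds look like at each transition state? And how high is each barrier?

Follow each path to its saddle point. One structure shows C5-C7 at 2.09 Å and S2-N6 at 2.68 Å at the transition state of the carbon to dipole carbon path. The other has C5-N6 at 2.11 Å and S2-C7 at 2.60 Å at the transition state of the carbon to dipole sulfur path. As a convention for what comes next, by bond order is meant the Wiberg bond order in the IAO basis, by charge the IAO charge, at B3LYP-D3(BJ)/def2-SVP. How far along are these structures? The transition state is early in both paths.

Now for the energies. To fix the scale, unless something else is named, an energy here is an electronic energy at ωB97M-V/def2-TZVP on geometries from B3LYP-D3(BJ)/def2-SVP in the gas phase, and a barrier is counted from the separated molecules. How high are the barriers, then? From the carbon to dipole carbon path to the carbon to dipole sulfur path the barrier in electronic energy above the separated molecules at ωB97M-V/def2-TZVP//B3LYP-D3(BJ)/def2-SVP in the gas phase goes down by 9.9 kcal/mol, from 13.1 kcal/mol to 3.2 kcal/mol. On these barriers, the carbon to dipole sulfur path is favoured over the carbon to dipole carbon path, of the paths computed. What about the products? The reaction energy in electronic energy between the separate, relaxed molecules of the two sides at ωB97M-V/def2-TZVP//B3LYP-D3(BJ)/def2-SVP in the gas phase on the carbon to dipole sulfur path, -48.0 kcal/mol, is lower than that on the carbon to dipole carbon path, -38.7 kcal/mol. The same transition states carry a second pair of barriers: the barrier in electronic energy above the separated molecules at B3LYP-D3(BJ)/def2-SVP in the gas phase on the carbon to dipole sulfur path, -2.2 kcal/mol, is lower than that on the carbon to dipole carbon path, 6.9 kcal/mol.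

Now look at the atoms themselves at the saddle points. Start with the sulfur: the charge on S2 at the transition state of the carbon to dipole carbon path, 0.21 e, is more positive than that at the transition state of the carbon to dipole sulfur path, 0.01 e. What of the two atoms of the other molecule? For the one structure, the calculation has C7 with a charge of 0.02 e at the transition state of the carbon to dipole carbon path and N6 with a charge of -0.56 e. The companion structure has N6 with a charge of -0.54 e at the transition state of the carbon to dipole sulfur path and C7 with a charge of 0.03 e. That leaves the carbon end of the dipole: the charge on C5 at the transition state of the carbon to dipole carbon path, -0.06 e, is more negative than that at the transition state of the carbon to dipole sulfur path, 0.04 e.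

Does the charge on C5 at the transition state go along with the barrier? In this pair the lower barrier in electronic energy above the separated molecules at ωB97M-V/def2-TZVP//B3LYP-D3(BJ)/def2-SVP in the gas phase goes with the more positive charge on C5 at the transition state.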